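I start with the drawing. The left side is `CO[C:2](=[O:8])[CH-:9][N+:3]#[C:7]C1CCCC1`. I read it atom by atom. C7 carries the cyclopentyl ring. C7 is joined by a triple bond to N3, and N3 bears the formal positive charge. N3 is bonded to C9, a carbon with one hydrogen and the formal negative charge. C9 is bonded to C2. C2 is the carbon of the ester group: it holds the methoxy group and the carbonyl oxygen O8. So O8 and C7 are the two ends of a chain that runs O8, C2, C9, N3, C7. The right side is `CO[c:2]1[o:8][c:7](C2CCCC2)[n:3][cH:9]1`.

As drawn, from left to right, this step is a ring closure of a C-acyl nitrile ylide to an oxazole.

The product has a five-membered ring. That ring holds three carbons, one nitrogen and one oxygen. I place them by label: O8, C2, C9, N3, C7, and back to O8. The cyclopentyl ring stays on C7. The methoxy group stays on C2, and C9 keeps its hydrogen. One bond forms as drawn, and I commit to that reading: C7-O8 closes the ring. C7-N3 is drawn triple on the left, C2-O8 double and C9-C2 single. On the right each of them is a ring bond.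

Now I fix my terms for the numbers. Unless something else is named, an energy here is an electronic energy at B3LYP-D3(BJ)/def2-SVP in the gas phase and a barrier is counted from the minimum at the reactant end of the path. Bond orders are Wiberg bond orders in the IAO basis and charges are IAO charges.

I follow C7 and O8 along the path. In the calculation, the point at 26% of the stretch of the path in which the bonds change has an electronic energy at B3LYP-D3(BJ)/def2-SVP in the gas phase of 6.8 kcal/mol above the minimum at the reactant end of the path, with 2.32 Å for C7-O8 (bond order 0.18).

Where does the transition state lie? The transition state is reached at 37% of the stretch of the path in which the bonds change.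

How far has the forming bond C7-O8 come there? Early or late is judged here by the bond order: the forming bond has come 21% of its way at the transition state (early under 40%, late over 60%), which makes it early; the place on the way, in per cent of the stretch, is a second measure.

How high is that saddle point? The calculation finds a barrier that comes to 7.1 kcal/mol above the minimum at the reactant end of the path, in electronic energy at B3LYP-D3(BJ)/def2-SVP in the gas phase. Beside it stands a barrier that comes to 5.5 kcal/mol above the minimum at the reactant end of the path, in electronic energy at ωB97M-V/def2-TZVP//B3LYP-D3(BJ)/def2-SVP in the gas phase.

The path runs in one stage.

Where along the stretch does C7-O8 reach the middle of its change? C7-O8 has made half of its change by 63% of the stretch of the path in which the bonds change.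

I turn to C7 and O8 once more. Then the point at 99% of the stretch of the path in which the bonds change has an electronic energy at B3LYP-D3(BJ)/def2-SVP in the gas phase of 14.0 kcal/mol below the minimum at the reactant end of the path, with 1.42 Å for C7-O8 (bond order 0.99).

The path goes on beyond the point at 99% of that stretch: the energy there is still 5.4 kcal/mol above the minimum at the product end of the path. The step has a -19.4 kcal/mol reaction energy between the minima at the two ends of the path, in electronic energy at B3LYP-D3(BJ)/def2-SVP in the gas phase. On the same geometries the more reliable ωB97M-V/def2-TZVP gives this step a reaction energy of -26.9 kcal/mol.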